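Look at which groups sit on the reacting atoms in the reaction as drawn: `CC(C)[S@@:8](=O)[O:6][CH2:3][CH:5]=[C:4](C)C>>CC(C)[S@:8](=O)([C:4](C)(C)[CH:5]=[CH2:3])=[O:6]`. The step drawn here, read from left to right, is a [2,3] rearrangement of an allyl sulfinate to an allyl sulfone. What sits on the sulfur on the left? S8 carries an isopropyl group, a doubly bonded oxygen and O6, and O6 links it to the methylene carbon C3. What lies beyond C3? C3 is joined to C5, a carbon with one hydrogen, and C5 is double-bonded to C4, which carries two methyl groups. Which bonds have to change? C3-O6 breaks, and C4-S8 forms. C4-C5 drops to a single bond, C5-C3 rises to a double bond, and O6-S8 rises to a double bond. Where does that leave the right-hand side? You now have two doubly bonded oxygens on S8, and C4 bears S8, C5 and its two methyl groups. C3 is the methylene end of a vinyl group on C4. And the saddle point? There, you have S8, O6, C3, C5 and C4 as a ring of five reacting atoms. As its zero a barrier has the reactant at its lowest located minimum; the geometries are those optimised in the gas phase, and a solvent model enters by single-point energies on them; one level serves throughout, B3LYP-D3(BJ)/def2-SVP, and the energies are electronic. For this step the calculation gives a barrier of 33.1 kcal/mol in the gas phase and of 30.6 kcal/mol in a conductor-like polarizable continuum model of toluene; that makes a shift of -2.5 kcal/mol. Looking at all 96 counted steps of this class, the barrier shifts by a median of -1.7 kcal/mol, in eight of ten steps by -2.4 kcal/mol to -1.4 kcal/mol; this step, itself counted, lies below that span. Turning to a further step of this class, its barrier in the gas phase less 1.7 kcal/mol stands for the one in the conductor-like model of toluene; the margin on that is 0.7 kcal/mol (so far does the span reach from its median); that margin is on the change of medium alone. Worked through for this step, 33.1 kcal/mol less 1.7 kcal/mol equals 31.4 kcal/mol; computed in the conductor-like model of toluene, the barrier is 30.6 kcal/mol; the two lie 0.8 kcal/mol apart, outside the margin; with nothing taken off the gap would be 2.5 kcal/mol.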